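Picture yourself handed two drawings and nothing else. The forecaster thought at once of a double hydrogen shift, with both hydrogens expected to move within one cyclic arrangement.

Let us read the drawings ourselves. The reactants are `[H]/[N:5]=[N:8]/[N:7]=C` and `O=[CH:4][NH2:10]`; the products are `C=[N:7][NH:8][NH2:5]` and `O=[C:4]=[NH:10]`. What has to change? C4-H4 breaks and N10-H10 breaks. H4-N8 forms and H10-N5 forms. In the drawings N10-C4 rises to a double bond, and N8-N5 drops to a single bond. Count the reacting atoms: C4, H4, N8, N5, H10 and N10 make a ring of six atoms at the transition state.

Now the reasoning toward numbers. The forecaster reasoned that two bonds to hydrogen would both have to stretch before the new bonds to nitrogen could repay the cost. It reasoned that the formyl bond to hydrogen would be the harder one to break, and it thought that the amide hydrogen would be held less tightly. The forecaster expected the carbon-bound hydrogen to be further stretched than the nitrogen-bound one, with both partly transferred. The forecaster judged that taking hydrogen out of the amide should cost about what adding it to the nitrogen-nitrogen double bond should give back. It concluded that the transition state should therefore be central, with every ring bond partial. For the height, the forecaster argued that breaking a strong bond from carbon to hydrogen within a ring would be demanding.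

What does the saddle point look like? The calculation gives H4-N8 at 1.59 Å and H10-N5 at 1.08 Å and C4-H4 at 1.24 Å and N10-H10 at 1.69 Å at the transition state. To put these lengths on a common scale you need a definition: by bond order is meant the Wiberg bond order in the IAO basis, by charge the IAO charge, at B3LYP-D3(BJ)/def2-SVP on the data set's geometries. On the hydrogen that leaves nitrogen, N10-H10 has made 79% of its change in bond order at the transition state, and H10-N5 has made 77% of its change in bond order. On the hydrogen that leaves carbon, C4-H4 has made 31% of its change in bond order, and H4-N8 has made 30% of its change in bond order. Set the two breaking bonds side by side: at the transition state, C4-H4 is less advanced than N10-H10. So the guess that the carbon-bound hydrogen would be further stretched than the nitrogen-bound one does not hold. And over the whole ring: on average the four forming and breaking bonds stand at 54% of their change in bond order at the transition state.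

How high does all this stand? A convention comes before any energy: what follows is electronic energy at B3LYP-D3/TZVP in the gas phase wherever nothing else is named, with each barrier counted from the separate reactants, each as the data set optimised it on its own. The energies are the RGD1 data set's own, at B3LYP-D3/TZVP; the set assigned the saddle point to this reaction with a trained classifier and reports no path followed from it at a DFT level; bond orders and charges are ours, at B3LYP-D3(BJ)/def2-SVP on the data set's geometries. With that in place, the calculation gives a barrier of 43.7 kcal/mol in electronic energy at B3LYP-D3/TZVP in the gas phase (above the separate reactants, each as the data set optimised it on its own). For the balance of the two sides it gives a reaction energy of -4.3 kcal/mol in electronic energy at B3LYP-D3/TZVP in the gas phase (between the molecules of the two sides, each as the data set optimised it on its own). At this level the reaction lies on the downhill side of the near balance that the forecaster expected. For the back reaction the calculation gives a 48.0 kcal/mol reverse barrier in electronic energy at B3LYP-D3/TZVP in the gas phase (above the separate products, each as the data set optimised it on its own).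

Now go through the guesses one by one with me. On the height: the blind forecast of 33.0 kcal/mol for the barrier in electronic energy at B3LYP-D3/TZVP in the gas phase (above the separate reactants, each as the data set optimised it on its own) came out 10.7 kcal/mol too low. On where the transition state stands: the blind forecast that the transition state would be central holds: the transition state is central. On the bond from carbon to hydrogen: the blind forecast of 1.38 Å for C4-H4 at the transition state came out 0.14 Å too long, which counts as a hit. On the bond from the amide nitrogen to hydrogen: the forecast of 1.22 Å for N10-H10 came out 0.47 Å too short.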